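In `C[Si:1](C)(C)[C:7](C1CCC1)=[O:6]>>C[Si:1](C)(C)[O:6][C:7]C1CCC1`, C7 is a carbonyl carbon: it holds O6 by a double bond, Si1 by a single bond, and a cyclobutyl group through one ring carbon, which carries one hydrogen. Si1 carries three methyl groups in addition to C7. The step drawn here, read from left to right, is a 1,2-shift of silicon from carbon to oxygen in an acylsilane.

The molecule on the left is neutral, with the trimethylsilyl group standing directly on the carbonyl carbon and O6 bonded to C7 alone. The cyclobutyl ring has four carbons. The molecule on the right is an isomer of it, a carbene: C7 has two neighbours, O6 and the ring carbon, and carries no hydrogen. O6 now bridges two atoms, with Si1 on one side and C7 on the other, and the trimethylsilyl group stands on oxygen. On the product side Si1-O6 is the new bond, and Si1-C7 is gone. C7-O6 drops to a single bond. Silicon passes from C7 to O6, and these two atoms stay bonded to each other on both sides of the drawing.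

Only the level of the energy changes: the geometries are those of B3LYP-D3(BJ)/def2-SVP; all energies are electronic energies in the gas phase; reaction energies are differences between the reactant and the product, each at its lowest located minimum. From M06-2X/def2-TZVP to ωB97M-V/def2-TZVP this step's reaction energy goes from 23.7 kcal/mol to 24.2 kcal/mol; that is a shift of +0.5 kcal/mol. Within the class, over 105 counted steps, the same change of level shifts the reaction energy by +0.6 kcal/mol in the median, by +0.3 kcal/mol to +0.8 kcal/mol in eight of ten; among those counted, this step lies inside that span. For a further step in this class, add 0.6 kcal/mol to its reaction energy at M06-2X/def2-TZVP to estimate the one at ωB97M-V/def2-TZVP, allowing 0.3 kcal/mol, as far as that span reaches from the median; that margin is on the change of level alone. Applied to this step, the rule turns 23.7 kcal/mol into 24.3 kcal/mol (plus 0.6 kcal/mol); the calculation at ωB97M-V/def2-TZVP has 24.2 kcal/mol; 0.1 kcal/mol apart, inside the margin.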